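`[H]/N=C/[CH:6]([C-:1]=[NH2+:3])[CH:5]=C`

Read off the drawing, the reacting carbon C6 carries one hydrogen, an imine group attached through its carbon, and a vinyl group whose inner carbon is C5, and its fourth bond runs to C1: `[H]/N=C/[CH:6]([C-:1]=[NH2+:3])[CH:5]=C>>[H]/N=C/[CH:6]=[C:1](/[CH:5]=C)[NH2:3]`.

This step is classed by the bonds that change in it: a carbon-carbon bond forms, a carbon-carbon bond breaks, a carbon-carbon single bond becomes a double bond and a carbon-nitrogen double bond becomes a single bond; the other members are steps that start from one molecule, taken from a public data set and computed anew, that share this pattern. In the steps of one class the same bonds change and the same ones share an atom; the members have at most 10 non-hydrogen atoms.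

The reactant is an open chain. C1 has two neighbours, C6 and N3, and is drawn with a formal negative charge. N3 is joined to it by a double bond, bears two hydrogens and carries the formal positive charge, so the molecule is neutral overall. The vinyl group shifts from C6 to C1: C1-C5 forms and C6-C5 breaks. C1-N3 drops to a single bond, and C1-C6 rises to a double bond. At the saddle point C1, C5 and C6 make up a ring of three atoms, with N3 outside it. In the product the two formal charges are gone. C1 now bears an amino group and the vinyl group and is double-bonded to C6, which is left with the imine group and one hydrogen.

Electronic energies in the gas phase, barriers from the minimum at the reactant end of the path; both levels on geometries from B3LYP-D3(BJ)/def2-SVP. Between B3LYP-D3(BJ)/def2-SVP and ωB97M-V/def2-TZVP this step's barrier moves by +4.5 kcal/mol: from 27.9 kcal/mol to 32.4 kcal/mol. Over 137 steps of the class, computed alike, that change has a median of +3.5 kcal/mol; its middle eight tenths run from +1.8 kcal/mol to +5.4 kcal/mol: this step lies inside that span. In eight of ten or more of these steps the class's median, added to the barrier at B3LYP-D3(BJ)/def2-SVP, gave the barrier at ωB97M-V/def2-TZVP to within 1.9 kcal/mol: on a next step of the class computed alike allow for that much. If nothing is added, this step's barrier at B3LYP-D3(BJ)/def2-SVP is 4.5 kcal/mol off the one at ωB97M-V/def2-TZVP; the sum with the median, 31.4 kcal/mol, is 1.0 kcal/mol off, within the allowance. The 137 steps counted include this step.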